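I make molecules, so I start with the drawing and what hangs on each carbon: `O=[CH:2][C@@H:3](O)[CH:1]=[CH2:4]>>O=[CH:2][CH2:4]/[CH:1]=[CH:3]/O`. On the left, C3 carries a hydroxyl group, the aldehyde carbon C2 and a vinyl group, whose inner carbon is C1 and whose methylene end is C4. On the right, the aldehyde carbon C2 sits on C4, which is now a methylene carbon. C3 still holds the hydroxyl group and is now double-bonded to C1. The aldehyde group has therefore moved from one end of a three-carbon chain to the other. So C2-C4 forms and C3-C2 breaks, C3-C1 rises to a double bond, and C1-C4 drops to a single bond. The aldehyde group itself and the hydroxyl group come through unchanged as drawn.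

At the saddle point, the reacting atoms form a ring of four atoms. That saddle point and the minima on both sides were optimised at B3LYP-D3(BJ)/def2-SVP, and every other level here is a single point on those geometries.

What does a chemist want to know about this shift? How high is the barrier? How does the product end stand against the reactant end? And how far do those numbers differ from level to level?

Unless something else is named, an energy here is an electronic energy at B3LYP-D3(BJ)/def2-SVP in the gas phase, and a barrier is counted from the minimum at the reactant end of the path. The calculation gives the shift a barrier of 58.3 kcal/mol in electronic energy above the minimum at the reactant end of the path at B3LYP-D3(BJ)/def2-SVP in the gas phase. For the two ends of the step, it has a reaction energy in electronic energy between the minima at the two ends of the path at B3LYP-D3(BJ)/def2-SVP in the gas phase that comes to -6.2 kcal/mol.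

Take next the level closest in name to that one. The step now comes out with a barrier of 58.6 kcal/mol in electronic energy above the minimum at the reactant end of the path at B3LYP/def2-SVP//B3LYP-D3(BJ)/def2-SVP in the gas phase. Its two ends are separated by a reaction energy in electronic energy between the minima at the two ends of the path at B3LYP/def2-SVP//B3LYP-D3(BJ)/def2-SVP in the gas phase that comes to -6.5 kcal/mol. Set against B3LYP-D3(BJ)/def2-SVP, B3LYP/def2-SVP//B3LYP-D3(BJ)/def2-SVP moves the barrier, counted from the minimum at the reactant end of the path, by 0.4 kcal/mol, which counts as about the same, both in electronic energy in the gas phase.

Two levels remain, and their names differ from the first in functional and in basis set. The first of these assigns the step a barrier of 60.6 kcal/mol in electronic energy above the minimum at the reactant end of the path at M06-2X/def2-TZVP//B3LYP-D3(BJ)/def2-SVP in the gas phase. For the two ends, the computed figure is a reaction energy in electronic energy between the minima at the two ends of the path at M06-2X/def2-TZVP//B3LYP-D3(BJ)/def2-SVP in the gas phase that comes to -4.9 kcal/mol. Set against B3LYP-D3(BJ)/def2-SVP, M06-2X/def2-TZVP//B3LYP-D3(BJ)/def2-SVP raises the barrier, counted from the minimum at the reactant end of the path, by 2.3 kcal/mol, both in electronic energy in the gas phase.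

The remaining level assigns the step a barrier of 62.6 kcal/mol in electronic energy above the minimum at the reactant end of the path at ωB97M-V/def2-TZVP//B3LYP-D3(BJ)/def2-SVP in the gas phase. Its two ends are separated by a reaction energy in electronic energy between the minima at the two ends of the path at ωB97M-V/def2-TZVP//B3LYP-D3(BJ)/def2-SVP in the gas phase that comes to -4.7 kcal/mol. Set against B3LYP-D3(BJ)/def2-SVP, ωB97M-V/def2-TZVP//B3LYP-D3(BJ)/def2-SVP raises the barrier, counted from the minimum at the reactant end of the path, by 4.3 kcal/mol, both in electronic energy in the gas phase.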